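`CC(=O)OC[C@H]1[C@H](C)[C@@H:6]2[CH:3]=[N:8][C@H:2]1[N:7]=[N:9]2`

Take the bonds C6-N9 and N7-C2 in `CC(=O)OC[C@H]1[C@H](C)[C@@H:6]2[CH:3]=[N:8][C@H:2]1[N:7]=[N:9]2>>CC(=O)OC[C@H]1[C@H](C)[CH:6]=[CH:3][N:8]=[CH:2]1.[N:9]#[N:7]`. The step drawn here, read from left to right, is a retro-Diels-Alder loss of dinitrogen from the bicyclic adduct of an azine and an alkene. What must be broken, and what must be made? You break both of those bonds, and you join no two atoms that were apart. Now look at the reactant. C6 and C2 are its bridgeheads, each bearing one hydrogen, and three bridges of two atoms link them. One bridge is N9 and N7, joined by a double bond. The second is C3, which bears one hydrogen, and N8, also joined by a double bond. The third is a pair of saturated carbons: the one on C2 carries a methylene with an acetate ester, and the one on C6 carries a methyl group. What leaves? N7 and N9 depart as dinitrogen, with a triple bond between them. What remains? You have a six-membered ring of C2, N8, C3, C6 and the two saturated carbons. In that ring C6-C3 rises to a double bond, C2-N8 rises to a double bond, and N8-C3 drops to a single bond. On geometries from B3LYP-D3(BJ)/def2-SVP throughout: electronic energies in the gas phase, with barriers from the reactant at its lowest located minimum. This step's barrier reads 9.3 kcal/mol at B3LYP-D3(BJ)/def2-SVP and 11.6 kcal/mol at ωB97M-V/def2-TZVP, a move by +2.3 kcal/mol. For that change the class's median is +3.3 kcal/mol over 376 steps computed alike; eight of ten lie between +2.8 kcal/mol and +3.8 kcal/mol; this step lies under the lower end of that span. For a next step computed alike expect the barrier at ωB97M-V/def2-TZVP within 0.5 kcal/mol of its barrier at B3LYP-D3(BJ)/def2-SVP plus the class's median: it held in eight of ten or more of these steps. With nothing added this step's barriers at B3LYP-D3(BJ)/def2-SVP and at ωB97M-V/def2-TZVP lie 2.3 kcal/mol apart; once the median is added the distance is 1.0 kcal/mol (the sum: 12.6 kcal/mol): outside the allowance. This step does not belong to the 376 steps counted.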